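At the reactant end of the path stands `N/[C:2](O)=[CH:6]/[CH:7]=[O:5]`, an open chain in which C2 bears an amino group and a hydroxyl group and is drawn with a double bond to C6. C6 is joined by a single bond to C7, and C7 carries the carbonyl oxygen O5. The product `N[C@@:2]1(O)[O:5][CH:7]=[CH:6]1` is a ring of four atoms, made up of C2, O5, C7 and C6, with the amino and hydroxyl groups still on C2. Reading one structure against the other gives the list of changes. C2-O5 forms and closes the ring. C2-C6 drops to a single bond. C7-C6 rises to a double bond. C7-O5 drops to a single bond. One bond is new and three others shift their order, and all four lie in the same ring. The reacting atoms form a ring of four atoms at the transition state as well.

Several things are open. How does the distance between C2 and O5 develop along the path? Where on the path does the transition state lie? How high is the barrier?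

Two conventions are needed to follow the path. For the bonding, charges are IAO charges and bond orders are Wiberg bond orders in the IAO basis. For the energies, unless something else is named, an energy here is an electronic energy at B3LYP-D3(BJ)/def2-SVP in the gas phase, and a barrier is counted from the minimum at the reactant end of the path.

The thing to look at in the molecule is the contact between the carbonyl oxygen and the carbon that bears the two heteroatom groups. In the calculation, 25% into the stretch of the path in which the bonds change, the electronic energy at B3LYP-D3(BJ)/def2-SVP in the gas phase stands at 47.1 kcal/mol above the minimum at the reactant end of the path; C2-O5 is 2.19 Å long (bond order 0.17).

What to look at next is how the bond order of the new bond develops as the two atoms come closer. On that measure, C2-O5 reaches half of its change at 57% of the stretch of the path in which the bonds change.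

Next comes the question of where the top of the profile stands. Along the computed path, the transition state comes at 79% of that stretch. In terms of position, judged by how far the bond changes have come, the transition state is late. As for the form of the profile, the path has a single stage.

The height of the top is the next quantity. The optimised saddle point corresponds to a barrier of 50.5 kcal/mol in electronic energy above the minimum at the reactant end of the path at B3LYP-D3(BJ)/def2-SVP in the gas phase. A single-point energy on the same geometries yields a barrier of 43.6 kcal/mol in electronic energy above the minimum at the reactant end of the path at ωB97M-V/def2-TZVP//B3LYP-D3(BJ)/def2-SVP in the gas phase.

What remains is the product side of the saddle point, where the ring-closing contact and the energy are again the quantities to read. There, 96% into the stretch of the path in which the bonds change, the electronic energy at B3LYP-D3(BJ)/def2-SVP in the gas phase stands at 50.3 kcal/mol above the minimum at the reactant end of the path; C2-O5 is 1.68 Å long (bond order 0.62).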